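The groups on the reacting atoms can be read off the structures as drawn: `C[Si](C)(C)[C:4](C)=[N+:2]=[N-:9].Cl[C:6]#[CH:1]>>C[Si](C)(C)[C@:4]1(C)[N:2]=[N:9][CH:1]=[C:6]1Cl`.

As drawn, from left to right, this step is a 1,3-dipolar cycloaddition of a diazo compound to an alkyne.

What is the diazo compound? It is `C[C:4](=[N+:2]=[N-:9])[Si](C)(C)C`, with a chain of three atoms: C4, N2 and N9. Besides N2, C4 carries two groups: a trimethylsilyl group, joined through its silicon, and a methyl group. C4 bears no hydrogen. A double bond joins C4 to N2, and a second double bond joins N2 to N9. N2 bears the formal positive charge, and N9, at the end of the chain, bears the formal negative charge.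

What is the alkyne? It is `[CH:1]#[C:6]Cl`, two carbons joined by a triple bond. C6 bears chlorine and C1 bears hydrogen, so the two ends of the alkyne differ.

Which atoms are joined? Two bonds form. C4-C6 links the carbon of the diazo compound to the chlorine-bearing carbon of the alkyne. N9-C1 links the terminal nitrogen to the hydrogen-bearing carbon. No bond breaks as drawn.

Which of the existing bonds change? C4-N2 drops to a single bond. C6-C1, the triple bond of the alkyne, drops to a double bond.

What is new in the product? It is `C[C@@:4]1([Si](C)(C)C)[N:2]=[N:9][CH:1]=[C:6]1Cl`, a single ring closed by the two new bonds, with C4, N2, N9, C1 and C6 as its members. C4 now bears four different substituents, the trimethylsilyl group, the methyl group, N2 and C6, and is drawn as a stereocentre of one configuration. C6 keeps its chlorine and C1 its hydrogen, and neither N2 nor N9 carries a formal charge.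

Both barriers count from the separated molecules, at B3LYP-D3(BJ)/def2-SVP, with geometries and harmonic frequencies of that level, as ideal gases at 298.15 K and 1 atm each; in this class two molecules meet at the saddle point.

The Gibbs free energy of activation is the electronic barrier plus the changes in zero-point energy and thermal enthalpy, plus the entropy term, which is minus the temperature times the change in entropy.

8.8 kcal/mol in electronic energy, 22.1 kcal/mol in free energy: a correction of +13.3 kcal/mol.

Two molecules become one unit at the saddle point, so free motion turns into vibration: the entropy term alone comes to +13.2 kcal/mol.

Four in five of 227 counted reactions of the class show a correction from +11.6 kcal/mol to +14.4 kcal/mol, median +12.8 kcal/mol; here it lies inside that range.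

Adding 12.8 kcal/mol to the electronic barrier of each of these reactions gave the one in free energy to within 1.6 kcal/mol in at least four cases in five: the margin to keep.

For this reaction the sum is 21.6 kcal/mol, the computed barrier 22.1 kcal/mol: a gap of 0.5 kcal/mol, inside the margin.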